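Start with what is drawn. In `C[O:8][C:3](N)(N)[CH2:4][CH:5](C)C` the carbon C3 carries two amino groups, the methoxy oxygen O8 and the methylene carbon C4. C4 in turn is bonded to C5, the central carbon of an isopropyl group with its two methyl branches. In the product `C[O:8][CH2:4][C:3](N)(N)[CH:5](C)C` the two amino groups still sit on C3, but the neighbours have been exchanged. O8 is now on C4, and C5 is now on C3. Four bonds are involved. C3-O8 breaks and C5-C4 breaks; C4-O8 forms and C3-C5 forms. The bond between the two central carbons stays in place throughout, and the reacting atoms C3, C4, C5 and O8 make up a ring of four atoms at the transition state.

What would one expect from these structures alone? The forecaster pictured both migrating groups bridging the central carbon-carbon bond in a single transition state, and it reasoned that such a bridged arrangement should cost a good deal of energy. The forecaster reasoned that the two nitrogen lone pairs on C3 would support positive character there as the oxygen departs, so the oxygen part of the exchange should run in front. The forecaster thought that the isopropyl carbon has no such help, so the alkyl part should trail. The path was therefore expected to fall into an oxygen-migration stage and an alkyl-migration stage over one saddle, with C4-O8 expected to change before C3-C5. The forecaster judged reactant and product to be saturated neutral molecules of like stability, so the transition state should be central.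

Now to the calculation, with two conventions laid down at the start. For the energies, what follows is electronic energy at B3LYP-D3(BJ)/def2-SVP in the gas phase wherever nothing else is named, with each barrier counted from the minimum at the reactant end of the path. For the bonds, by bond order is meant the Wiberg bond order in the IAO basis.

The place to look near the reactant end is the link between C3 and the methoxy oxygen, set against the other three contacts: at 26% of the stretch of the path in which the bonds change the electronic energy at B3LYP-D3(BJ)/def2-SVP in the gas phase is 35.3 kcal/mol above the minimum at the reactant end of the path, with C3-C5 at 2.47 Å (bond order 0.01), C4-O8 at 2.42 Å (0.02), C5-C4 at 1.54 Å (0.96), C3-O8 at 2.14 Å (0.41).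

Next, look at where O8 stands relative to C4, and at what has become of the bond that ties the isopropyl carbon to the methylene group. The top of the path is the place for that: at 65% of that stretch the energy is 84.0 kcal/mol, with C3-C5 at 2.30 Å (bond order 0.22), C4-O8 at 1.93 Å (0.37), C5-C4 at 2.14 Å (0.39), C3-O8 at 2.47 Å (0.05).

On the sequence of events, along the path C3-O8 changes before C5-C4. The same goes for the oxygen's own new contact: along the path C3-O8 changes before C4-O8. As for the two forming bonds, the blind forecast that C4-O8 would change before C3-C5 along the path has the numbers leaning in its favour: they put C4-O8 ahead at the top of the path, though not by enough on every measure for a firm call.

How is the path divided up? The forecast that the path would run in two stages does not hold: along the path the bonds change in one stage.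

Where the saddle sits is the next question. The forecast that the transition state would be central holds: judged by how far the bond changes have come, the transition state is central.

That leaves the height of the climb. Along this path the computed structures give a barrier of 84.0 kcal/mol in electronic energy above the minimum at the reactant end of the path at B3LYP-D3(BJ)/def2-SVP in the gas phase. A single-point energy on the same geometries yields a barrier of 90.1 kcal/mol in electronic energy above the minimum at the reactant end of the path at ωB97M-V/def2-TZVP//B3LYP-D3(BJ)/def2-SVP in the gas phase. Against the path's own figure, the blind forecast of 52.0 kcal/mol for the barrier in electronic energy above the minimum at the reactant end of the path at B3LYP-D3(BJ)/def2-SVP in the gas phase lies 32.0 kcal/mol under the calculated value.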